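I start with what is drawn: `COC[C:4]([O:3][CH2:8][CH:5]=[CH2:2])=[CH2:7]`. O3 links two pieces. On one side sits C4, which bears a double bond to the methylene end C7 and also carries a methoxymethyl group. On the other side sits the methylene C8, then C5, then the terminal methylene C2. The product is `COC[C:4](=[O:3])[CH2:7][CH2:2][CH:5]=[CH2:8]`. I go through the bonds. C7-C2 forms. O3-C8 breaks. C4-O3 rises to a double bond, and C8-C5 rises to a double bond. C7-C4 drops to a single bond, and C5-C2 drops to a single bond. The reacting atoms make a ring of six at the transition state, a chair.

Now, how high is the climb? The forecaster reasoned that the methoxymethyl group is a saturated arm that would not conjugate with the developing carbonyl. It reasoned that the group stands away from the termini that bond, so its demand for space should hardly reach the new bond. The forecaster expected a barrier close to that of the unsubstituted ether, perhaps nudged down by some polar character at the transition state. For the reaction energy, the forecaster argued that an enol ether would be traded for a ketone. It thought that a carbonyl flanked by two carbons should release more energy than in the parent case.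

I need a convention before any energy: the level is ωB97M-V/def2-TZVP//B3LYP-D3(BJ)/def2-SVP in the gas phase and the energies are given in electronic energy, unless something else is named; a barrier is counted from the reactant at its lowest located minimum. With that fixed, the saddle point stands as a 30.5 kcal/mol barrier in electronic energy above the reactant at its lowest located minimum at ωB97M-V/def2-TZVP//B3LYP-D3(BJ)/def2-SVP in the gas phase. On the height of the climb, the blind forecast of 27.0 kcal/mol for the barrier in electronic energy above the reactant at its lowest located minimum at ωB97M-V/def2-TZVP//B3LYP-D3(BJ)/def2-SVP in the gas phase came out 3.5 kcal/mol too low. For the two sides of the step I find a reaction energy in electronic energy between the separate, relaxed molecules of the two sides at ωB97M-V/def2-TZVP//B3LYP-D3(BJ)/def2-SVP in the gas phase that comes to -21.0 kcal/mol. The blind forecast of -20.0 kcal/mol for the reaction energy in electronic energy between the separate, relaxed molecules of the two sides at ωB97M-V/def2-TZVP//B3LYP-D3(BJ)/def2-SVP in the gas phase came out 1.0 kcal/mol too high, which counts as a hit.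

Next question: from where do I count? A second starting point gives a 30.4 kcal/mol barrier in electronic energy above the minimum at the reactant end of the path at ωB97M-V/def2-TZVP//B3LYP-D3(BJ)/def2-SVP in the gas phase.

Then the level, same geometries throughout: the barrier in electronic energy above the reactant at its lowest located minimum in the gas phase, always with the saddle point and the minima on both sides as optimised at B3LYP-D3(BJ)/def2-SVP, comes to 25.9 kcal/mol at B3LYP-D3(BJ)/def2-SVP, 24.4 kcal/mol at B3LYP-D3(BJ)/def2-TZVP, 32.2 kcal/mol at ωB97X-D/def2-SVP and 30.5 kcal/mol at ωB97M-V/def2-TZVP. Against the geometry's own level, in electronic energy in the gas phase, the change from B3LYP-D3(BJ)/def2-SVP to B3LYP-D3(BJ)/def2-TZVP//B3LYP-D3(BJ)/def2-SVP lowers the barrier, counted from the reactant at its lowest located minimum, by 1.6 kcal/mol. With the other functional, in electronic energy in the gas phase, the change from B3LYP-D3(BJ)/def2-SVP to ωB97X-D/def2-SVP//B3LYP-D3(BJ)/def2-SVP raises the barrier, counted from the reactant at its lowest located minimum, by 6.3 kcal/mol.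

The media come at the end. For the polar one, going from the gas phase to a conductor-like polarizable continuum model of acetonitrile at B3LYP-D3(BJ)/def2-SVP, in electronic energy, lowers the barrier, counted from the reactant at its lowest located minimum, by 1.1 kcal/mol. For toluene, going from the gas phase to a conductor-like polarizable continuum model of toluene at B3LYP-D3(BJ)/def2-SVP, in electronic energy, moves the barrier, counted from the reactant at its lowest located minimum, by 0.6 kcal/mol, which counts as about the same. In its other model, going from the gas phase to the SMD (solvation model based on density) continuum model of toluene at B3LYP-D3(BJ)/def2-SVP, in electronic energy, moves the barrier, counted from the reactant at its lowest located minimum, by 0.8 kcal/mol, which counts as about the same.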